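`C/[CH:8]=[CH:4]/[CH2:1][CH2:5]/[CH:3]=[CH:2]/c1cccc(Cl)c1`

A: A methyl group sits on C8 and a chlorophenyl ring on C2 in `C/[CH:8]=[CH:4]/[CH2:1][CH2:5]/[CH:3]=[CH:2]/c1cccc(Cl)c1>>C[C@@H:8]([CH:4]=[CH2:1])[C@H:2](c1cccc(Cl)c1)[CH:3]=[CH2:5]`. The chain runs C8, C4, C1, C5, C3, C2, with double bonds at C8-C4 and C3-C2.

B: What changes as drawn?

A: C8-C2 forms and C1-C5 breaks. C4-C1 rises to a double bond, C5-C3 rises to a double bond, C8-C4 drops to a single bond and C3-C2 drops to a single bond. The product carries two vinyl groups.

A: As drawn, from left to right, this step is a Cope rearrangement.

B: What would one expect of the energy from the structures alone?

A: The forecaster reasoned that the product would give up the conjugation of an alkene with the ring. It expected two internal alkenes to be traded for two terminal ones. The forecaster judged that the two new tertiary centres would not make up for this. The forecaster concluded that the product should lie above the reactant.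

B: And the climb?

A: The forecaster reasoned that a carbon-carbon single bond would have to be part broken while the new one would be only part formed. The aryl group on C2 should help somewhat, and the methyl group on C8 should add a little. A boat arrangement of the six reacting atoms was expected to cost more than a staggered one. Folding the extended reactant into that cyclic shape was expected to add a further cost.

B: Fix the terms before any number.

A: What follows is electronic energy at ωB97M-V/def2-TZVP on geometries from B3LYP-D3(BJ)/def2-SVP in the gas phase, with each barrier counted from the reactant at its lowest located minimum, wherever nothing else is named. The path computed for this step runs through the boat saddle point, though the chair is lower in energy.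

B: How high is the saddle point, then?

A: The calculation finds a 47.3 kcal/mol barrier above the reactant at its lowest located minimum, in electronic energy at ωB97M-V/def2-TZVP//B3LYP-D3(BJ)/def2-SVP in the gas phase. The blind forecast of 39.0 kcal/mol for the barrier in electronic energy above the reactant at its lowest located minimum at ωB97M-V/def2-TZVP//B3LYP-D3(BJ)/def2-SVP in the gas phase came out 8.3 kcal/mol too low.

B: And from the minimum at the reactant end of the path?

A: From that starting point the climb comes out as a 47.1 kcal/mol barrier above the minimum at the reactant end of the path, in electronic energy at ωB97M-V/def2-TZVP//B3LYP-D3(BJ)/def2-SVP in the gas phase.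

B: Keep the structures and change the level. What happens?

A: Level after level on the same structures (the saddle point and the minima on both sides, from B3LYP-D3(BJ)/def2-SVP), the barrier in electronic energy above the reactant at its lowest located minimum in the gas phase reads 39.2 kcal/mol at B3LYP-D3(BJ)/def2-SVP, 39.7 kcal/mol at B3LYP-D3(BJ)/6-31G(d), 38.3 kcal/mol at B3LYP-D3(BJ)/def2-TZVP, 43.6 kcal/mol at PBE0-D3(BJ)/def2-SVP and 47.3 kcal/mol at ωB97M-V/def2-TZVP.

B: And against the level of the geometry itself?

A: For one change of basis, in electronic energy in the gas phase, the change from B3LYP-D3(BJ)/def2-SVP to B3LYP-D3(BJ)/6-31G(d)//B3LYP-D3(BJ)/def2-SVP moves the barrier, counted from the reactant at its lowest located minimum, by 0.5 kcal/mol: the two values count as about the same. For another, in electronic energy in the gas phase, the change from B3LYP-D3(BJ)/def2-SVP to B3LYP-D3(BJ)/def2-TZVP//B3LYP-D3(BJ)/def2-SVP moves the barrier, counted from the reactant at its lowest located minimum, by 0.9 kcal/mol: the two values count as about the same. With a change of functional, in electronic energy in the gas phase, the change from B3LYP-D3(BJ)/def2-SVP to PBE0-D3(BJ)/def2-SVP//B3LYP-D3(BJ)/def2-SVP raises the barrier, counted from the reactant at its lowest located minimum, by 4.4 kcal/mol.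

B: What does a continuum around the molecule do?

A: For one medium, the barrier, counted from the reactant at its lowest located minimum, moves by 0.2 kcal/mol on the way from the gas phase into a conductor-like polarizable continuum model of acetonitrile, at B3LYP-D3(BJ)/def2-SVP, in electronic energy: the two values count as about the same. With its second model, the barrier, counted from the reactant at its lowest located minimum, moves by 0.9 kcal/mol on the way from the gas phase into the SMD (solvation model based on density) continuum model of acetonitrile, at B3LYP-D3(BJ)/def2-SVP, in electronic energy: the two values count as about the same. For the other medium, the barrier, counted from the reactant at its lowest located minimum, moves by 0.1 kcal/mol on the way from the gas phase into a conductor-like polarizable continuum model of toluene, at B3LYP-D3(BJ)/def2-SVP, in electronic energy: the two values count as about the same. With its second model, the barrier, counted from the reactant at its lowest located minimum, rises by 1.5 kcal/mol on the way from the gas phase into the SMD (solvation model based on density) continuum model of toluene, at B3LYP-D3(BJ)/def2-SVP, in electronic energy.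

B: Where does the step lead?

A: The path has a reaction energy that comes to 5.0 kcal/mol between the minima at the two ends of the path, in electronic energy at ωB97M-V/def2-TZVP//B3LYP-D3(BJ)/def2-SVP in the gas phase. It also has a reaction energy that comes to 7.7 kcal/mol between the minima at the two ends of the path, in electronic energy at B3LYP-D3(BJ)/def2-SVP in the gas phase. The step comes with a reaction energy that comes to 4.7 kcal/mol between the reactant and the product, each at its lowest located minimum, in electronic energy at ωB97M-V/def2-TZVP//B3LYP-D3(BJ)/def2-SVP in the gas phase. The blind forecast of 7.0 kcal/mol for the reaction energy in electronic energy between the reactant and the product, each at its lowest located minimum at ωB97M-V/def2-TZVP//B3LYP-D3(BJ)/def2-SVP in the gas phase came out 2.3 kcal/mol too high.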